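`CO[c:1]1[cH:6][cH:4]o[cH:5]1.c1csc([CH:8]=[O:7])c1>>CO[C:1]1=[CH:6][C@@H:4]2O[C@H:5]1[O:7][C@@H:8]2c1cccs1`

`Br[c:1]1[cH:6][cH:4]o[cH:5]1.c1csc([CH:8]=[O:7])c1>>Br[C:1]1=[CH:6][C@H:4]2O[C@@H:5]1[O:7][C@H:8]2c1cccs1`

The two reactions shown share their class: either one, taken from left to right as drawn, is a hetero-Diels-Alder reaction of a diene with a heterodienophile.

The single change between the two structures is the group on C1: a methoxy group in the methoxy member, a bromo group in the bromo member. On the left-hand side of each reaction stand two molecules, a furan ring bearing that group and an aldehyde whose carbon C8 is joined to a thiophene ring. On the right-hand side stands one bicyclic molecule. It has two bonds that the left-hand side lacks: C4-C8 forms and C5-O7 forms. These close a six-membered ring of C4, C6, C1, C5, O7 and C8, with the furan oxygen bridging C4 and C5. No connection between atoms is gone; the change lies in the bonds between atoms that stay joined. C8-O7 drops to a single bond, C4-C6 drops to a single bond, C1-C5 drops to a single bond, and C6-C1 rises to a double bond. On the left-hand side the group sits on C1, itself an atom whose bonds change, and C1 is bonded to C5, which bears a new bond on the right-hand side. On the right-hand side the group sits on the same atom, now a carbon of the C6-C1 double bond, directly bonded to C5 and two bonds away from C4.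

Lower means more negative or less positive, and a lower member is named only where the two differ by more than 1.0 kcal/mol; the reaction energies compared are electronic ones, for the gas phase; both reaction energies are defined alike: the difference between the separate, relaxed molecules of the two sides, with the left-hand side subtracted; structures are not part of the comparison: reactants and products are those optimised at B3LYP-D3(BJ)/def2-SVP for both levels.

At M06-2X/def2-TZVP the methoxy member shows a reaction energy of 1.0 kcal/mol, the bromo member one of 5.0 kcal/mol; the difference comes to 4.0 kcal/mol, and the lower value belongs to the methoxy member.

The reaction energies at ωB97M-V/def2-TZVP are -1.0 kcal/mol (the methoxy member) and 3.1 kcal/mol (the bromo member), so that the methoxy member lies 4.1 kcal/mol lower.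

The difference, the bromo member's reaction energy less the methoxy member's, is itself a reaction energy: that of a formal exchange, the bromo member's reaction run forwards and the methoxy member's run backwards.

As the level changes, the methoxy member's reaction energy shifts by -2.0 kcal/mol, the bromo member's by -1.9 kcal/mol: the difference goes from +4.0 kcal/mol to +4.1 kcal/mol, a change of 0.1 kcal/mol.

From 530 reactions of this class 527 pairs were formed and counted: this change of level shifts a reaction energy by 0.7 kcal/mol and the difference within a pair by 0.2 kcal/mol, median sizes; in eight pairs out of ten the difference changes by at most 0.5 kcal/mol; a lower member is named at M06-2X/def2-TZVP in 373 pairs; at ωB97M-V/def2-TZVP that member stays lower in 354, gives way in none, and the call is too close in 19; this pair is part of that count.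

In the case of one more pair from this class, carry the difference at M06-2X/def2-TZVP over unchanged; eight times out of ten the difference at ωB97M-V/def2-TZVP lies within 0.5 kcal/mol of that; the lower member stays the lower in 354 of 373 pairs that can be ranked; single reaction energies are shifted at least twice as much, 0.7 kcal/mol against 0.2 kcal/mol in the median; whether either level is right in itself, these counts do not say.

The rule, applied to this pair, misses by 0.1 kcal/mol, within the 0.5 kcal/mol allowed; and the methoxy member keeps the lower reaction energy from M06-2X/def2-TZVP to ωB97M-V/def2-TZVP.

How often such an estimate holds was counted on some computed cases of the class; for further cases it may hold less often.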